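`Br[C:3]1=[CH:7][C@@H:1]([B:2]2OCCO2)[CH:8]=[CH:5]1`

Start with what the drawing shows, and trust nothing beyond it. The boryl group is a five-membered ring of boron, two oxygens and two carbons. The other ring is made of five carbons. The boron atom B2 sits on C1, which also carries one hydrogen and has C7 and C8 as its ring neighbours. C7 and C8 each carry one hydrogen. The bromine sits on C3, which is bonded to C7 and C5.

The step as drawn is `Br[C:3]1=[CH:7][C@@H:1]([B:2]2OCCO2)[CH:8]=[CH:5]1>>Br[C:3]1=[CH:5][C@H:8]([B:2]2OCCO2)[CH:1]=[CH:7]1`. B2-C8 forms and B2-C1 breaks. C1-C7 rises to a double bond, and so does C5-C3. C8-C5 drops to a single bond, and so does C3-C7. As drawn, from left to right, this step is a [1,5]-sigmatropic shift of a boryl group around a cyclopentadiene ring. The two sides of this step are mirror images of one molecule, which a drawing without stereo marks does not show: the step is degenerate.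

The forecaster reasoned that the empty valence orbital on boron would bridge C1 and C8 through a single bridged structure. It expected B2-C1 and B2-C8 to change in step along a path of one stage. The forecaster argued that the two ends should be equal in energy, with nothing to pull the transition state either way. It expected that transition state midway between them. The forecaster thought that oxygen lone pairs would damp the empty orbital on boron and raise the barrier. From all this it guessed a height for the barrier.

Now the numbers, on stated terms: energies are given in electronic energy at B3LYP-D3(BJ)/def2-SVP in the gas phase and a barrier is counted from the minimum at the reactant end of the path, unless something else is named. The bonds get stated terms too: bond orders are Wiberg bond orders in the IAO basis.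

Where does the transition state lie? The transition state is reached at 49% of the stretch of the path in which the bonds change. What do B2-C8 and B2-C1 measure there? Once 49% of the stretch of the path in which the bonds change lies behind, the electronic energy at B3LYP-D3(BJ)/def2-SVP in the gas phase has come to 13.8 kcal/mol above the minimum at the reactant end of the path; B2-C8 measures 1.77 Å (bond order 0.51), B2-C1 measures 1.78 Å (0.50). On its position, the blind forecast that the transition state would be central holds: at the transition state the two forming and breaking bonds stand, on average, at 51% of their change in bond order; under 40% counts as early and over 60% as late, so it is central; the per cent of the stretch measures something else, the place on the way.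

How high is the climb to that point? The calculation gives a 14.1 kcal/mol barrier in electronic energy above the minimum at the reactant end of the path at ωB97M-V/def2-TZVP//B3LYP-D3(BJ)/def2-SVP in the gas phase. Beside it stands a 13.8 kcal/mol barrier in electronic energy above the minimum at the reactant end of the path at B3LYP-D3(BJ)/def2-SVP in the gas phase. The blind forecast of 13.0 kcal/mol for the barrier in electronic energy above the minimum at the reactant end of the path at B3LYP-D3(BJ)/def2-SVP in the gas phase lies 0.8 kcal/mol under the calculated value and counts as a hit.

Do B2-C8 and B2-C1 change together, or one after the other? B2-C8 reaches half of its change at 47% of the stretch of the path in which the bonds change, and B2-C1 reaches half of its change at 51% of that stretch. Concerning the sequence, the blind forecast that the two bonds would change together along the path is left without a verdict here. The forecast that the path would run in one stage holds: along the path the bonds change in one stage.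

How much of B2-C1 is left further along the path, and how much has B2-C8 gained? Once 99% of the stretch of the path in which the bonds change lies behind, the electronic energy at B3LYP-D3(BJ)/def2-SVP in the gas phase has come to 2.1 kcal/mol above the minimum at the reactant end of the path; B2-C8 measures 1.59 Å (bond order 0.86), B2-C1 measures 2.30 Å (0.09). From the point at 99% of that stretch the energy has 2.1 kcal/mol yet to fall to the minimum at the product end of the path. In the calculation this step has a reaction energy of 0.0 kcal/mol in electronic energy between the minima at the two ends of the path at B3LYP-D3(BJ)/def2-SVP in the gas phase.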